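Look at the groups on the reacting atoms in this drawing, class: `CN(C)C(=O)C[CH2:9][C:4](=O)[CH:8]=[N+:3]=[N-:7]>>CN(C)C(=O)C[CH2:9][CH:8]=[C:4]=O.[N:3]#[N:7]`. C8 carries one hydrogen and the diazo group, with N3 bound to C8 and N7 at the end. Right beside it sits C4, a carbonyl carbon. C4 also holds the methylene carbon C9, and from C9 one further methylene runs on to the dimethylamide group.

What has to change? C9-C4 breaks, C9-C8 forms and C8-N3 breaks. C4-C8 rises to a double bond and N3-N7 to a triple bond, while N3 and N7 leave as the nitrogen molecule on the right of the arrow. The step drawn here, read from left to right, is a Wolff rearrangement.

How high is the barrier of this step? And what do we mean by "the barrier", when one saddle point can be quoted as several numbers? Let us settle the convention. What follows is electronic energy at ωB97M-V/def2-TZVP on geometries from B3LYP-D3(BJ)/def2-SVP in the gas phase wherever nothing else is named, with each barrier counted from the reactant at its lowest located minimum. For this saddle point the calculation gives a barrier in electronic energy above the reactant at its lowest located minimum at ωB97M-V/def2-TZVP//B3LYP-D3(BJ)/def2-SVP in the gas phase that comes to 32.9 kcal/mol.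

Now move from one kind of energy to the next, beginning with zero-point energy. For this saddle point you then have a barrier in electronic energy with zero-point energy above the reactant at its lowest located minimum at ωB97M-V/def2-TZVP//B3LYP-D3(BJ)/def2-SVP in the gas phase that comes to 29.3 kcal/mol.

What comes with enthalpy? Here the step has a barrier in enthalpy above the reactant at its lowest located minimum at ωB97M-V/def2-TZVP//B3LYP-D3(BJ)/def2-SVP in the gas phase that comes to 30.0 kcal/mol.

And with free energy, each low mode treated as harmonic? Now the step shows a barrier in free energy (harmonic, 1 atm) above the reactant at its lowest located minimum at ωB97M-V/def2-TZVP//B3LYP-D3(BJ)/def2-SVP in the gas phase that comes to 28.3 kcal/mol.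

Next, change the treatment of the low modes. That brings a barrier in free energy (low modes after Grimme, 1 atm) above the reactant at its lowest located minimum at ωB97M-V/def2-TZVP//B3LYP-D3(BJ)/def2-SVP in the gas phase that comes to 28.5 kcal/mol.

One choice remains. The standard state is the reference to which a free energy refers, and for dissolved species that reference is a fixed molar concentration of each species. Written for this reference, the step has a barrier in free energy (harmonic, 1 M) above the reactant at its lowest located minimum at ωB97M-V/def2-TZVP//B3LYP-D3(BJ)/def2-SVP in the gas phase that comes to 28.3 kcal/mol. With the other treatment of the low modes, you find a barrier in free energy (low modes after Grimme, 1 M) above the reactant at its lowest located minimum at ωB97M-V/def2-TZVP//B3LYP-D3(BJ)/def2-SVP in the gas phase that comes to 28.5 kcal/mol.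

From where do we count? Only one molecule stands on the left of the arrow. The minimum at the reactant end of the path is a starting point of its own. That starting point carries a barrier in electronic energy above the minimum at the reactant end of the path at ωB97M-V/def2-TZVP//B3LYP-D3(BJ)/def2-SVP in the gas phase that comes to 32.9 kcal/mol.

And where does the step lead? On the right you have the chain with C4 and C8 doubly bonded, the oxygen still on C4, and the nitrogen molecule beside it. The calculation assigns this step a -21.9 kcal/mol reaction energy in electronic energy between the minima at the two ends of the path at B3LYP-D3(BJ)/def2-SVP in the gas phase. Beside it stands a -32.1 kcal/mol reaction energy in electronic energy between the minima at the two ends of the path at ωB97M-V/def2-TZVP//B3LYP-D3(BJ)/def2-SVP in the gas phase.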